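`C/[C:9](=[C:8](\N)[CH:1]=O)[CH2:4]N`

At the saddle point the reacting atoms C1, C4, C9 and C8 form a ring of four atoms, and every bond that changes lies in it. The reactant `C/[C:9](=[C:8](\N)[CH:1]=O)[CH2:4]N` carries on C8 an amino group and the aldehyde carbon C1. Its neighbour C9 carries a methyl group and the aminomethyl carbon C4. C8 and C9 are drawn with a double bond between them. The products are `N[CH2:4][CH:1]=O` and `C[C:9]#[C:8]N`. Reading one side against the other gives the changes. C8-C1 breaks and C4-C9 breaks, which frees both carbon substituents from the alkene. C4-C1 forms and joins these two substituents into the amino aldehyde. What remains of the alkene keeps its methyl group and its amino group and is drawn as an alkyne. The step is thus one molecule going to two through a four-membered arrangement of carbon atoms.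

The saddle point and the minima on both sides were optimised at B3LYP-D3(BJ)/def2-SVP in the gas phase, and the other levels are single points on those geometries. How high is the barrier of such a step, and how does the number differ when the level is changed? On the convention, what follows is electronic energy at B3LYP-D3(BJ)/def2-SVP in the gas phase wherever nothing else is named, with each barrier counted from the minimum at the reactant end of the path.

The shifts are taken one level at a time, beginning with the same method without its dispersion term. In the calculation, going from B3LYP-D3(BJ)/def2-SVP to B3LYP/def2-SVP//B3LYP-D3(BJ)/def2-SVP, in electronic energy in the gas phase, moves the barrier, counted from the minimum at the reactant end of the path, by 0.1 kcal/mol, which counts as about the same. For the next level, going from B3LYP-D3(BJ)/def2-SVP to M06-2X/def2-TZVP//B3LYP-D3(BJ)/def2-SVP, in electronic energy in the gas phase, raises the barrier, counted from the minimum at the reactant end of the path, by 1.4 kcal/mol. For the last one, going from B3LYP-D3(BJ)/def2-SVP to ωB97M-V/def2-TZVP//B3LYP-D3(BJ)/def2-SVP, in electronic energy in the gas phase, raises the barrier, counted from the minimum at the reactant end of the path, by 1.1 kcal/mol.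

The barriers themselves come in the same order of levels: on the geometries optimised at B3LYP-D3(BJ)/def2-SVP, the saddle point's and those of the minima on both sides, the barrier in electronic energy above the minimum at the reactant end of the path in the gas phase comes to 95.8 kcal/mol at B3LYP-D3(BJ)/def2-SVP, 95.9 kcal/mol at B3LYP/def2-SVP, 97.2 kcal/mol at M06-2X/def2-TZVP and 97.0 kcal/mol at ωB97M-V/def2-TZVP.

What does the step cost between its two ends? The computed answer at the geometry's own level is a reaction energy of 37.3 kcal/mol in electronic energy between the minima at the two ends of the path at B3LYP-D3(BJ)/def2-SVP in the gas phase. The single points start with a reaction energy of 35.6 kcal/mol in electronic energy between the minima at the two ends of the path at B3LYP/def2-SVP//B3LYP-D3(BJ)/def2-SVP in the gas phase. Next comes a reaction energy of 32.5 kcal/mol in electronic energy between the minima at the two ends of the path at M06-2X/def2-TZVP//B3LYP-D3(BJ)/def2-SVP in the gas phase. The series closes with a reaction energy of 34.9 kcal/mol in electronic energy between the minima at the two ends of the path at ωB97M-V/def2-TZVP//B3LYP-D3(BJ)/def2-SVP in the gas phase.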